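Begin at the reactant end of the path, before any bond has started to change, where the step as drawn is `C[N:9]1[C:8](=[O:5])[C:7](=O)[CH:6]=[C:3]1C(F)F>>C/[N:9]=[C:3](\C(F)F)[CH:6]=[C:7]=O.[C-:8]#[O+:5]`. The step drawn here, read from left to right, is a loss of carbon monoxide from a pyrrole-2,3-dione to an imidoylketene.

What is the molecule at this end? The reactant `C[N:9]1[C:8](=[O:5])[C:7](=O)[CH:6]=[C:3]1C(F)F` is a five-membered ring. Read round the ring, its atoms are N9, C8, C7, C6 and C3, and C3 is bonded back to N9.

Which groups sit on those atoms? N9 carries a methyl group, so this nitrogen has three carbon neighbours: C8, C3 and the methyl carbon. C3 carries a difluoromethyl group, and C6 next to it carries a hydrogen. C8 carries the carbonyl oxygen O5, and C7 carries a carbonyl oxygen of its own, so the ring holds two carbonyl carbons side by side, with C8 on the nitrogen. C6 and C3 are joined by the ring's carbon-carbon double bond.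

Which bonds break? Two of them: N9-C8 and C8-C7. Both belong to C8, so the ring opens and C8 departs with O5. Between atoms that start apart, no bond forms in this step.

What becomes of the bonds that remain? N9-C3 rises to a double bond. C7-C6 rises to a double bond. C6-C3 drops to a single bond. C8-O5 rises to a triple bond, drawn with formal charges of minus on C8 and plus on O5.

What stands at the product end? One product is carbon monoxide, `[C-:8]#[O+:5]`, made of C8 and O5. The other is the open chain `C/[N:9]=[C:3](/[CH:6]=[C:7]=O)C(F)F`, which holds the four remaining ring atoms in the order N9, C3, C6, C7. N9 still carries its methyl group and is now an imine nitrogen. C3 still carries the difluoromethyl group, and its neighbours are N9, C6 and the carbon of that group. C6 still carries its hydrogen. C7 has double bonds to C6 and to its oxygen, which makes it the central carbon of the ketene end of the chain.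

How far a bond has come means the share that it has made of its change in Wiberg bond order between the path's two ends; energies are electronic, at B3LYP-D3(BJ)/def2-SVP, in the gas phase, counted from the minimum at the reactant end of the path. The step has a barrier of 43.4 kcal/mol and a reaction energy of +35.1 kcal/mol. At the saddle point N9-C8 measures 2.07 Å (bond order 0.33) and C8-C7 measures 2.26 Å (bond order 0.26).

There the two breaking bonds have come 71% of their way on the mean; in its class, 182 steps computed alike, the median is 74% and eight of ten lie between 71% and 77%: this step lies at the lower edge of that span, within a point of its end. These steps split at their median reaction energy, +37.8 kcal/mol: the less uphill half has its saddle points at a median of 73%, the other half at 75%: in this class the bonds have come less far at the saddle points of the less uphill steps; this step is of the less uphill half. Three classes, computed alike and ordered by their median reaction energies, each with that median and, behind it, the median of how far the bonds have come at its saddle points: a 1,3-dipolar cycloaddition of a nitrile ylide to a nitrile, 32 steps: -57.0 kcal/mol, 23%; a [4+2] cycloaddition of an alpha-oxoketene with a carbonyl compound to a 1,3-dioxin-4-one, 136 steps: -22.6 kcal/mol, 24%; this step's class, 182 steps: +37.8 kcal/mol, 74%. A next step of this step's class has 3 points to allow for around the class's median: eight of ten or more of its steps keep within that; less far the less uphill that next step is. On the same geometries the more reliable ωB97M-V/def2-TZVP gives this step a reaction energy of +26.8 kcal/mol. At ωB97M-V/def2-TZVP the median reaction energy for this step's class would be about +29 kcal/mol in place of +37.8 kcal/mol.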